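The forecaster had in front of it only the drawn structures, the list of bonds that change, and the method to be used. No geometry of the saddle point and no energy was available to it. The reactant is `C=[C:4]([N:6]=[O:5])[CH2:8]C`, in which C4 carries a terminal methylene group, the nitroso group through N6, and the ethyl group through C8. The product is `C=[C:4]=[N+:6]([O-:5])[CH2:8]C`. Reading one against the other, C8-C4 breaks and C8-N6 forms, so the ethyl group moves from carbon to the neighbouring nitrogen. In the drawing, C4-N6 rises to a double bond and N6-O5 drops to a single bond, with a formal positive charge on N6 and a formal negative charge on O5. C8, C4 and N6 make up a three-membered ring at the transition state, and the bond to O5 lies outside it.

From these structures the forecaster reasoned that an alkyl group would have to cross with no cationic or carbene-like centre to pull it over. It reasoned that a saturated migrating carbon would have to keep partial bonds to both termini, with no lone pair and no pi orbital to support the bridge. The methylene group and the oxygen were expected to give some help only, so the forecaster concluded that the shift should be costly. The forecaster pictured the product as a cumulated, charge-separated species that should lie above the reactant, and it inferred that the transition state should be late. For the bridge, the forecaster expected a stretched C8-C4 contact and a somewhat tighter C8-N6 contact, and it argued that the smaller nitrogen and a product-like geometry should bring C8 closer to N6.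

Geometry comes before energy. In the optimised saddle point the new contact appears as C8-N6 at 2.02 Å at the transition state, to be set beside C8-N6 at 1.50 Å at the product end of the path. The blind forecast of 1.95 Å for C8-N6 at the transition state came out 0.07 Å too short, which counts as a hit. The departing contact starts as C8-C4 at 1.50 Å at the reactant end of the path, and the saddle point has C8-C4 at 2.11 Å at the transition state. On this second distance, the forecast of 2.05 Å for C8-C4 came out 0.06 Å too short, which counts as a hit.

Lengths alone do not tell how far the bonding has changed, and a convention is needed for that: charges are IAO charges and bond orders are Wiberg bond orders in the IAO basis. The bridge carries a C8-N6 bond order of 0.35 at the transition state and a C8-C4 bond order of 0.35. The two bonds that flank the migration show a C4-N6 bond order of 1.49 and an N6-O5 bond order of 1.50. Counted against the end points, C8-N6 has covered 38% of the way to its product bond order, while C8-C4 has covered 66% of the way to its product bond order. As an overall figure, the two forming and breaking bonds have made 52% of their change in bond order on average. Regarding the place of the saddle point along the path, the blind forecast that the transition state would be late does not hold: this is a central transition state.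

The charges on the migrating carbon and on its destination can be followed in pairs. C8 bears -0.25 e on C8 at the reactant end of the path and -0.16 e on C8 at the transition state. For the nitrogen the calculation finds 0.06 e on N6 at the reactant end of the path and 0.15 e on N6 at the transition state.

What remains is the energy, and here the convention is that energies are given in electronic energy at B3LYP-D3(BJ)/def2-SVP in the gas phase, unless something else is named, and a barrier is counted from the minimum at the reactant end of the path. The two minima are separated by a 22.7 kcal/mol reaction energy in electronic energy between the minima at the two ends of the path at B3LYP-D3(BJ)/def2-SVP in the gas phase. The migration itself has a barrier in electronic energy above the minimum at the reactant end of the path at B3LYP-D3(BJ)/def2-SVP in the gas phase that comes to 70.2 kcal/mol. The blind forecast of 52.0 kcal/mol for the barrier in electronic energy above the minimum at the reactant end of the path at B3LYP-D3(BJ)/def2-SVP in the gas phase came out 18.2 kcal/mol too low.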